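`C[S@@:8](=[O:7])[CH2:6][CH2:5]c1ccoc1`

I have three bonds to account for. H5-O7 has to form. H5-C5 has to break. C6-S8 has to break. I write the step down so that every atom has its place: `C[S@@:8](=[O:7])[CH2:6][CH2:5]c1ccoc1>>C[S:8][OH:7].c1cc([CH:5]=[CH2:6])co1`. The step drawn here, read from left to right, is a sulfoxide syn elimination.

I read the left side atom by atom. That side is `C[S@@:8](=[O:7])[CH2:6][CH2:5]c1ccoc1`. S8 carries a methyl group, O7 and C6. C6 is joined to C5. C5 carries H5 and a furan ring. Now the right side. S8 keeps its methyl group and O7, and O7 now holds the former H5. That fragment is `C[S:8][OH:7]`. C5 and C6 stay joined in `[CH2:6]=[CH:5]c1ccoc1`, and the furan ring stays on C5. C6 has two hydrogens on both sides. C5 has two hydrogens on the left and one on the right, and H5 is the one it gives up. So H5 moves from C5 to O7, S8 leaves C6, and one molecule becomes two. C5-C6 rises to a double bond, and O7-S8 drops to a single bond. The ring takes no part in the drawn changes: none of its bonds stands in my list. That settles the bookkeeping.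

Now I follow the path from the reactant end, and I fix my terms. Energies are given in electronic energy at B3LYP-D3(BJ)/def2-SVP in the gas phase, unless something else is named, and a barrier is counted from the minimum at the reactant end of the path. Bond orders are Wiberg bond orders in the IAO basis.

Three labels to watch: H5-O7, H5-C5 and C6-S8. At 1% of the stretch of the path in which the bonds change the electronic energy at B3LYP-D3(BJ)/def2-SVP in the gas phase is 6.1 kcal/mol above the minimum at the reactant end of the path, with H5-O7 at 1.96 Å (bond order 0.05), H5-C5 at 1.11 Å (0.88), C6-S8 at 1.96 Å (0.80). The path has a single stage.

I take the questions one at a time, in the order the path brings them. How high is the top of the path? The climb comes out as a 24.0 kcal/mol barrier in electronic energy above the minimum at the reactant end of the path at B3LYP-D3(BJ)/def2-SVP in the gas phase. Beside it stands a 34.5 kcal/mol barrier in electronic energy above the minimum at the reactant end of the path at ωB97M-V/def2-TZVP//B3LYP-D3(BJ)/def2-SVP in the gas phase.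

Where does the transition state lie? The transition state lies at 45% of the stretch of the path in which the bonds change. How far have the three bonds come there? The three forming and breaking bonds have made 50% of their change in bond order at the transition state, on average: by that measure (under 40% early, over 60% late) it is central; where it lies on the way, in per cent of the stretch, is another measure. Which of H5-C5 and H5-O7 has come further at that point? H5-C5 and H5-O7 are about equally far along at the transition state. Do those two bonds change together or one after the other? Along the path H5-C5 and H5-O7 change together. And where does C6-S8 reach the midpoint of its change? C6-S8 is half changed at 47% of the stretch of the path in which the bonds change.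

Now I read H5-O7, H5-C5 and C6-S8 once more. At 97% of the stretch of the path in which the bonds change the electronic energy at B3LYP-D3(BJ)/def2-SVP in the gas phase is 7.4 kcal/mol above the minimum at the reactant end of the path, with H5-O7 at 0.98 Å (bond order 0.80), H5-C5 at 1.95 Å (0.06), C6-S8 at 2.81 Å (0.09). At 97% of that stretch the path is not yet at its end: the energy there lies 5.9 kcal/mol above the minimum at the product end of the path. The step has a reaction energy in electronic energy between the minima at the two ends of the path at B3LYP-D3(BJ)/def2-SVP in the gas phase that comes to 1.5 kcal/mol. Oxidised sulfur needs a larger basis than def2-SVP. This step's reaction energy is better taken from ωB97M-V/def2-TZVP, which on the same geometries gives +10.5 kcal/mol.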